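Start with what sits on the reacting atoms in `C1CC1[N+:4](=[CH2:7])[O-:9].COC(=O)[C:6]#[N:5]>>COC(=O)[C:6]1=[N:5][CH2:7][N:4](C2CC2)[O:9]1`: a cyclopropyl group on N4, two hydrogens on C7, and the ester group, a methyl ester, on C6. The step drawn here, read from left to right, is a 1,3-dipolar cycloaddition of a nitrone to a nitrile.

What, then, are the two molecules on the left? `[CH2:7]=[N+:4]([O-:9])C1CC1` is the nitrone: N4 has a double bond to C7 and a single bond to O9, and it bears the formal positive charge, with the formal negative charge on O9. `COC(=O)[C:6]#[N:5]` is the nitrile: C6 has a triple bond to N5. And on the right? You find one neutral molecule, `COC(=O)[C:6]1=[N:5][CH2:7][N:4](C2CC2)[O:9]1`, whose five-membered ring runs from C6 through N5, C7 and N4 to O9 and back to C6. Which bonds are new? C7-N5 forms, joining the methylene end of the nitrone to the nitrile nitrogen, and O9-C6 forms, joining the nitrone oxygen to the nitrile carbon. Which bonds give something up? C7-N4 drops to a single bond, and N5-C6, a triple bond on the left, stands as a double bond on the right.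

All energies are electronic energies in the gas phase; the two levels differ in how the energy is computed, not in the structures: the geometries are those of B3LYP-D3(BJ)/def2-SVP; reaction energies are differences between the separate, relaxed molecules of the two sides. The reaction energy of this step is -29.3 kcal/mol at M06-2X/def2-TZVP, -30.9 kcal/mol at ωB97M-V/def2-TZVP; the shift is -1.6 kcal/mol. For this class (67 counted steps), the median shift is -1.9 kcal/mol and eight of ten fall between -2.5 kcal/mol and -1.3 kcal/mol; this step, one of those counted, lies inside that span. Given a further step of the class, take 1.9 kcal/mol off its reaction energy at M06-2X/def2-TZVP to estimate the one at ωB97M-V/def2-TZVP, allowing 0.6 kcal/mol (how far that span reaches from its median); that margin is on the change of level alone. This step by the rule: -29.3 kcal/mol less 1.9 kcal/mol comes to -31.2 kcal/mol; the value computed at ωB97M-V/def2-TZVP is -30.9 kcal/mol; the difference, 0.3 kcal/mol, is inside the margin.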